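Student: Looking at `Cl[C:5]#[N+:2][N-:4]c1ccccc1.NC(=O)[CH:1]=[CH2:3]>>NC(=O)[C@H:1]1[C:5](Cl)=[N:2][N:4](c2ccccc2)[CH2:3]1`, what has to happen to the bonds, and what barrier do I allow for on a next step of this kind?

Tutor: Two bonds have to be made, C5-C1 and N4-C3, and C1-C3 drops to a single bond. The step drawn here, read from left to right, is a 1,3-dipolar cycloaddition of a nitrile imine to an alkene. Start with the molecule `Cl[C:5]#[N+:2][N-:4]c1ccccc1`. Its reacting chain runs from C5 through N2 to N4. C5 bears a chlorine atom and is triple-bonded to N2. N2 carries the formal positive charge, while N4 carries the formal negative charge and bears a phenyl ring. So the chain has two ends, C5 and N4, and these are the atoms that take up the new bonds. The partner, `NC(=O)[CH:1]=[CH2:3]`, is acrylamide. Its double bond joins C1 and C3. C1 bears one hydrogen and the primary amide group, and C3 is a methylene end with two hydrogens. The labels fix the pairing: the chlorine-bearing C5 goes to the amide-bearing C1, and the phenyl-bearing N4 goes to the methylene carbon C3. No atom leaves either molecule, and the chlorine atom, the phenyl ring and the amide group all stay on the atoms that carried them. The product is `NC(=O)[C@H:1]1[C:5](Cl)=[N:2][N:4](c2ccccc2)[CH2:3]1`. What is new in it is a five-membered ring of C1, C5, N2, N4 and C3, with both formal charges gone. C5 now has a double bond to N2 beside its chlorine atom, and C1 is a stereocentre. Barriers from the complex of the two partners, in electronic energy, in the gas phase, on geometries optimised at B3LYP-D3(BJ)/def2-SVP. Counted from the separated molecules this step's barrier at M06-2X/def2-TZVP is 2.4 kcal/mol: the two first bind to a complex 5.9 kcal/mol below them, and it is from that complex that the climb to the saddle point starts; so the barriers here count from it. This step's barrier reads 8.3 kcal/mol at M06-2X/def2-TZVP and 7.2 kcal/mol at ωB97M-V/def2-TZVP, a move by -1.1 kcal/mol. Of its class 285 steps are computed alike: for them that move has a median of -1.0 kcal/mol, and eight of ten lie between -1.4 kcal/mol and -0.5 kcal/mol: this step lies inside that span. A next step of this class computed alike: its barrier at M06-2X/def2-TZVP plus the class's median, give or take 0.5 kcal/mol, is what to expect at ωB97M-V/def2-TZVP: it held in eight of ten or more of these steps. On this step itself 8.3 kcal/mol with the median added gives 7.3 kcal/mol, 0.1 kcal/mol from the 7.2 kcal/mol at ωB97M-V/def2-TZVP: within that allowance; with nothing added the two barriers lie 1.1 kcal/mol apart; this step is one of the 285 steps counted.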